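The methyl member: `C/[CH:5]=[CH:3]/[CH:6]=[CH:1]/Cl.C[CH:2]=[O:7]>>C[C@@H:5]1[CH:3]=[CH:6][C@H:1](Cl)[O:7][C@@H:2]1C`

The trifluoromethyl member: `C/[CH:5]=[CH:3]/[CH:6]=[CH:1]/Cl.FC(F)(F)[CH:2]=[O:7]>>C[C@H:5]1[CH:3]=[CH:6][C@@H:1](Cl)[O:7][C@H:2]1C(F)(F)F`

Taken from left to right as drawn, the one reaction is a hetero-Diels-Alder reaction of a diene with a heterodienophile and so is the other.

One change between the two drawings: the methyl group on C2 of the methyl member is a trifluoromethyl group in the trifluoromethyl member. Left-hand side, both members: two separate molecules. One is an open chain with the four carbons C5, C3, C6 and C1 in a row, double bonds at C5-C3 and C6-C1, a methyl group on C5 and a chlorine on C1. The other is an aldehyde with its carbon-oxygen double bond at C2-O7. Right-hand side, both members: one molecule, a six-membered ring of C5, C3, C6, C1, O7 and C2. New on the right are two single bonds, C5-C2 and C1-O7, and these close the ring. C3-C6 rises to a double bond. C5-C3 drops to a single bond, and so do C6-C1 and C2-O7. The changed group sits directly on C2, an atom whose bonds change: at the left on the aldehyde carbon, at the right on the ring carbon between C5 and O7.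

A difference of 1.0 kcal/mol or less is too close to call; above that, the lower reaction energy is the more negative or less positive one; the reaction energies compared are electronic ones, for the gas phase; the structures of reactants and products were optimised once, at B3LYP-D3(BJ)/def2-SVP, and both levels use them; for both members the reaction energy is taken between the separate, relaxed molecules of the two sides, right-hand side less left-hand side.

At M06-2X/def2-TZVP, -27.4 kcal/mol is computed as the reaction energy of the methyl member, -33.1 kcal/mol as that of the trifluoromethyl member; the trifluoromethyl member's reaction energy is the lower of the two, by 5.7 kcal/mol.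

At ωB97M-V/def2-TZVP the reaction energy of the methyl member is -27.2 kcal/mol and that of the trifluoromethyl member -32.9 kcal/mol; the two differ by 5.7 kcal/mol, with the trifluoromethyl member the lower.

Subtracting the methyl member's reaction energy from the trifluoromethyl member's gives the energy of a formal exchange: the trifluoromethyl member's reaction forwards, the methyl member's backwards.

The shifts from M06-2X/def2-TZVP to ωB97M-V/def2-TZVP are +0.2 kcal/mol (the methyl member) and +0.2 kcal/mol (the trifluoromethyl member): the difference stays at -5.7 kcal/mol, the same to the tenth.

From 530 reactions of this class 527 pairs were formed and counted: one reaction energy shifts by 0.7 kcal/mol and a pair's difference by 0.2 kcal/mol (median sizes); in eight pairs out of ten the difference changes by 0.5 kcal/mol at most; for the 373 pairs that can be ranked at M06-2X/def2-TZVP, the ranking at ωB97M-V/def2-TZVP is the same in 354, reversed in none and too close to call in 19; that count includes this pair.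

For one more pair from the class, the difference at ωB97M-V/def2-TZVP can be put equal to the one at M06-2X/def2-TZVP, a rule that is off by 0.5 kcal/mol or less eight times out of ten; of the 373 ranked pairs the ranking survives in 354; single reaction energies are shifted at least twice as much, 0.7 kcal/mol against 0.2 kcal/mol in the median; the counts compare one setting with the other and give no verdict on either level.

In this pair the difference is the same to the tenth at both settings, within the rule's 0.5 kcal/mol; and the trifluoromethyl member keeps the lower reaction energy from M06-2X/def2-TZVP to ωB97M-V/def2-TZVP.

How often such an estimate holds was counted on some computed cases of the class; for further cases it may hold less often.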